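`C/[CH:9]=[N+:7](/C)[O-:1].CCS(=O)(=O)[C:5]#[N:8]>>CCS(=O)(=O)[C:5]1=[N:8][C@H:9](C)[N:7](C)[O:1]1`

`C=C/[CH:9]=[N+:7](/C)[O-:1].CCS(=O)(=O)[C:5]#[N:8]>>C=C[C@H:9]1[N:7](C)[O:1][C:5](S(=O)(=O)CC)=[N:8]1`

Taken from left to right as drawn, each of the two reactions is a 1,3-dipolar cycloaddition of a nitrone to a cyano group.

Single change between the two: the group on C9 of the nitrone is a methyl group in the methyl member and a vinyl group in the vinyl member. Left-hand side of each: that nitrone, with C9 double-bonded to N7, a positive charge on N7 and a negative charge on O1, plus a separate molecule carrying the cyano group, C5 triple-bonded to N8, with an ethylsulfonyl group on C5. Right-hand side of each: one molecule, with C5, N8, C9, N7 and O1 closed into a ring of five atoms and the formal charges gone. New on the right, for both members: C9-N8 forms and O1-C5 forms, two bonds joining the two molecules. Gone: no bond disappears outright as drawn, but C9-N7 drops to a single bond and N8-C5 drops to a double bond. Now the group's place. It stands directly on C9, an atom whose bonds change: on the left at the carbon double-bonded to N7, on the right at the ring carbon between N7 and N8, now a stereocentre.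

The reaction energies compared are electronic ones, for the gas phase; structures are not part of the comparison: reactants and products are those optimised at B3LYP-D3(BJ)/def2-SVP for both levels; both reaction energies are defined alike: the difference between the separate, relaxed molecules of the two sides, with the left-hand side subtracted; reaction energies are ranked with their signs, the more negative being the lower, and not ranked at 1.0 kcal/mol or less apart.

At B3LYP-D3(BJ)/def2-SVP the methyl member shows a reaction energy of -33.3 kcal/mol, the vinyl member one of -26.6 kcal/mol; the methyl member's reaction energy is the lower of the two, by 6.7 kcal/mol.

The reaction energies at ωB97M-V/def2-TZVP are -33.1 kcal/mol (the methyl member) and -29.3 kcal/mol (the vinyl member): a difference of 3.8 kcal/mol, and the methyl member lies lower.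

The difference, the vinyl member's reaction energy less the methyl member's, is itself a reaction energy: that of a formal exchange, the vinyl member's reaction run forwards and the methyl member's run backwards.

Between B3LYP-D3(BJ)/def2-SVP and ωB97M-V/def2-TZVP the shifts in reaction energy are +0.2 kcal/mol for the methyl member, -2.7 kcal/mol for the vinyl member; the difference reads +6.7 kcal/mol at B3LYP-D3(BJ)/def2-SVP and +3.8 kcal/mol at ωB97M-V/def2-TZVP and so changes by 2.9 kcal/mol.

For this class the count runs over 48 pairs, which draw on 43 reactions: this change of level shifts a reaction energy by 1.4 kcal/mol and the difference within a pair by 1.0 kcal/mol, median sizes; in eight pairs out of ten the difference changes by at most 1.6 kcal/mol; for the 27 pairs that can be ranked at B3LYP-D3(BJ)/def2-SVP, the ranking at ωB97M-V/def2-TZVP is the same in 25, reversed in none and too close to call in 2; this pair was itself counted for the class.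

If a pair is a new one of this class, the difference at B3LYP-D3(BJ)/def2-SVP is kept as the estimate at ωB97M-V/def2-TZVP, with 1.6 kcal/mol either way covering eight cases out of ten; in 25 of the 27 ranked pairs the lower member stays the same; for a single reaction energy the median shift is 1.4 kcal/mol: above a difference's 1.0 kcal/mol, yet under twice that; whether either level is right in itself, these counts do not say.

For this pair the rule is off by 2.9 kcal/mol, a miss outside the 1.6 kcal/mol that covers eight pairs in ten; and the methyl member keeps the lower reaction energy from B3LYP-D3(BJ)/def2-SVP to ωB97M-V/def2-TZVP.

How often such an estimate holds was counted on some computed cases of the class; for further cases it may hold less often.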